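In `O=C(C(F)(F)F)[C@@H:1]1[CH2:7][C@@H:8]2[CH:10]=[CH:2][C@H:4]1[CH:6]=[CH:9]2>>O=C(C(F)(F)F)[CH:1]=[CH2:7].[cH:8]1[cH:10][cH:2][cH:4][cH:6][cH:9]1` two bonds have to break, C8-C7 and C4-C1, and no new bond joins two atoms that were unbonded in the reactant. As drawn, from left to right, this step is a retro-Diels-Alder loss of an alkene from a bicyclooctadiene to an arene. The left side is one molecule, `O=C([C@@H:1]1[CH2:7][C@H:8]2[CH:9]=[CH:6][C@@H:4]1[CH:2]=[CH:10]2)C(F)(F)F`, a bicyclic ketone with C8 and C4 as its bridgeheads. Three two-carbon bridges join them: the saturated C1-C7 link and the two alkene units C10-C2 and C6-C9. The right side holds two molecules. One is `[CH2:7]=[CH:1]C(=O)C(F)(F)F`, trifluoromethyl vinyl ketone, whose alkene carbons are C1 and C7. The other is `[cH:8]1[cH:10][cH:2][cH:4][cH:6][cH:9]1`, benzene, whose ring consists of C8, C10, C2, C4, C6 and C9. Both broken bonds run from a bridgehead to the saturated bridge, and C1-C7 rises to a double bond. In the new ring, C8-C10, C8-C9, C2-C4 and C4-C6 gain double-bond character, while C10-C2 and C6-C9, each drawn double in the reactant, become ring bonds of benzene. C1 carries the trifluoroacetyl group, the one substituent on the four carbons of the broken bonds. C7 is a methylene end, and C8 and C4 each carry a hydrogen. The reactant is drawn with stereocentres at C1, C8 and C4, and neither product has a stereocentre. Throughout this class one molecule becomes two; both reaction energies are taken between the separate, relaxed molecules of the two sides, the reactant side's energy being taken off the product side's; geometries, harmonic frequencies and energies are all computed at B3LYP-D3(BJ)/def2-SVP in the gas phase. In electronic energy the reaction energy is -5.1 kcal/mol, with zero-point energy -8.6 kcal/mol: this step's correction comes to -3.5 kcal/mol. Every vibration keeps some energy even at absolute zero, its zero-point energy; one molecule ends as two, so some vibrations have turned into free motion, and the product side holds less zero-point energy. Taking every class together, over 8,144 computed steps in which one molecule becomes two, none larger than 24 non-hydrogen atoms, the corrections have their median at -3.8 kcal/mol; -5.0 kcal/mol to -2.4 kcal/mol holds four in five; where no class is known, take 3.8 kcal/mol off the electronic reaction energy and keep a margin of 1.4 kcal/mol. In this one class 149 steps are counted: median correction -4.4 kcal/mol, four fifths of them between -4.9 kcal/mol and -3.6 kcal/mol; the step told here stands over that range. To estimate the reaction energy with zero-point energy of a further step of this class, take 4.4 kcal/mol off its electronic reaction energy and allow 0.8 kcal/mol, as far as that range reaches from the median; both margins are on the correction between the two kinds of energy, neither on the level's own error. Here the rule by the count of molecules yields -8.9 kcal/mol and the calculation -8.6 kcal/mol: a gap of 0.3 kcal/mol, inside that rule's margin of 1.4 kcal/mol. Worked with the class's median, -5.1 kcal/mol less 4.4 kcal/mol comes to -9.5 kcal/mol, 0.9 kcal/mol from the computed -8.6 kcal/mol, outside the class's margin of 0.8 kcal/mol; on this step the rule by the count of molecules is the closer of the two.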